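Student: How do I read this silyl shift from its structures, and what can I carry over to a further step of the same kind?

Tutor: Begin with the groups on the reacting atoms, which the labels in the drawing mark: `C[SiH:5](C)[CH2:1]/[CH:4]=[CH:3]/c1ccc([N+](=O)[O-])cc1>>C[SiH:5](C)[C@@H:3](c1ccc([N+](=O)[O-])cc1)[CH:4]=[CH2:1]`. The step drawn here, read from left to right, is a 1,3-silyl shift of an allylsilane.

On the left stands the reactant. Si5 carries two methyl groups and one hydrogen, and it is bonded to C1, a methylene carbon. C1 is joined by a single bond to C4, and C4 is joined by a double bond to C3. C4 and C3 each carry one hydrogen, and C1 and the aromatic ring stand trans across that double bond as drawn. The ring on C3 is a benzene ring with a nitro group para to C3.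

On the right stands the product, an isomer of the reactant. Si5 is bonded to C3, which bears four different groups: a hydrogen, the nitrophenyl ring, the dimethylsilyl group and C4. The drawing gives this stereocentre one configuration. C4 carries one hydrogen and is joined by a double bond to C1, a methylene end.

Set the two sides against each other. Si5-C3 is the new bond, and Si5-C1 breaks: silicon passes from C1 to C3. C4-C3 drops to a single bond, and C1-C4 rises to a double bond. On the left the double bond stands directly on the ring; on the right C3 stands between the ring and the double bond.

The two levels differ in how the energy is computed, not in the structures: the geometries are those of B3LYP-D3(BJ)/def2-SVP; all energies are electronic energies in the gas phase; a reaction energy is the difference between the reactant and the product, each at its lowest located minimum. For this step the calculation gives a reaction energy of 8.8 kcal/mol at B3LYP/def2-SVP and of 5.5 kcal/mol at B3LYP-D3(BJ)/def2-SVP: a shift of -3.3 kcal/mol. Over 227 counted steps of this class, the median shift is -2.0 kcal/mol and eight of ten fall between -2.8 kcal/mol and -0.7 kcal/mol; this step is among those counted and lies under that span. With a further step of this class in hand, take 2.0 kcal/mol off the value at B3LYP/def2-SVP, and the result estimates that step's reaction energy at B3LYP-D3(BJ)/def2-SVP, give or take 1.3 kcal/mol, that span's farthest reach from its median; what the margin covers is the shift's spread among the counted steps, not the error of either level. On this step: 8.8 kcal/mol less 2.0 kcal/mol gives 6.8 kcal/mol; at B3LYP-D3(BJ)/def2-SVP the calculation gives 5.5 kcal/mol, a gap of 1.3 kcal/mol, inside the margin; a step beyond the span's end nearer the median can still lie inside the margin, which is the span's longer side.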